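`CO/[CH:6]=[CH:2]/[CH:7]=[CH2:1].CN(C)C(=O)[CH:3]=[CH2:5]>>CO[C@H:6]1[CH:2]=[CH:7][CH2:1][CH2:5][C@H:3]1C(=O)N(C)C`

`CO/[CH:6]=[CH:2]/[CH:7]=[CH2:1].COC(=O)[CH:3]=[CH2:5]>>COC(=O)[C@@H:3]1[C@H:6](OC)[CH:2]=[CH:7][CH2:1][CH2:5]1`

Read from left to right, both reactions drawn here are of one class: each is a Diels-Alder reaction.

The diene is the same in the dimethylcarbamoyl member and the methoxycarbonyl member: a four-carbon chain C1, C7, C2, C6 with double bonds C1-C7 and C2-C6, a methylene end at C1 and a methoxy group on C6. The dienophile in each member is a monosubstituted alkene, with a methylene end at C5 and one carbon, C3, that carries the substituent. Two new carbon-carbon bonds form in each reaction: C1-C5 joins the two methylene ends, and C6-C3 joins the methoxy-bearing carbon to the substituted alkene carbon. In the same step, C1-C7, C2-C6 and C5-C3 each drop to a single bond, and C7-C2 rises to a double bond. The one change is the group on C3. In the dimethylcarbamoyl member, C3 carries a carbonyl carbon bonded to a nitrogen with two methyl groups; in the methoxycarbonyl member, that carbonyl carbon is bonded to an oxygen with one methyl group. This group stands directly on a reacting atom, C3, which gains the bond to C6. Each product is a cyclohexene, a six-membered carbon ring with its double bond at C7-C2, the methoxy group on C6 and the varied group on the neighbouring ring atom C3.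

Both levels are asked on one set of geometries, optimised at B3LYP-D3(BJ)/def2-SVP; two barriers that lie 1.0 kcal/mol or less apart count as too close to call; a barrier means, for both members, the height above the separated molecules; all barriers here are electronic energies in the gas phase.

The barriers at M06-2X/def2-TZVP are 14.0 kcal/mol for the dimethylcarbamoyl member and 15.1 kcal/mol for the methoxycarbonyl member; between the two lies a gap of 1.1 kcal/mol, the dimethylcarbamoyl member being the lower.

For the dimethylcarbamoyl member the barrier at ωB97M-V/def2-TZVP is 14.9 kcal/mol, for the methoxycarbonyl member it is 16.1 kcal/mol; the dimethylcarbamoyl member's is the lower by 1.2 kcal/mol.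

Going from M06-2X/def2-TZVP to ωB97M-V/def2-TZVP, the barrier of the dimethylcarbamoyl member moves by +0.9 kcal/mol, that of the methoxycarbonyl member by +1.0 kcal/mol; taken as the methoxycarbonyl member's barrier less the dimethylcarbamoyl member's, the gap is +1.1 kcal/mol at M06-2X/def2-TZVP and +1.2 kcal/mol at ωB97M-V/def2-TZVP, a move of 0.1 kcal/mol.

With 3,577 pairs of 3,821 reactions of this class counted, a single barrier moves by a median of 0.8 kcal/mol, the gap of a pair by a median of 0.2 kcal/mol, signs left aside; eight of ten gaps keep within 0.3 kcal/mol; among the 1,957 pairs with a called gap at M06-2X/def2-TZVP the order is the same at ωB97M-V/def2-TZVP for 1,832, the other way round for none and too close to call for 125; this pair is among those counted.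

With a further pair of the class in view, carry the gap over from M06-2X/def2-TZVP to ωB97M-V/def2-TZVP unchanged and allow 0.3 kcal/mol, which covers eight cases of ten; a barrier by itself moves by 0.8 kcal/mol in the median, at least twice as far as a gap (0.2 kcal/mol); these numbers are on the change of level alone, not on how true either level is.

For this pair the gap's move is 0.1 kcal/mol: within the 0.3 kcal/mol of eight in ten; and the order stands: the lower barrier is the dimethylcarbamoyl member's at M06-2X/def2-TZVP and at ωB97M-V/def2-TZVP.

How often such an estimate holds was counted on some computed cases of the class; for further cases it may hold less often.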